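What has to be made and broken to get from the two ketenes to the product in `CCC=[C:3]=[O:8].CC(C)(C)[CH:6]=[C:5]=O>>CC/C=[C:3]1\[O:8][C:5](=O)[C@H:6]1C(C)(C)C`?

The step drawn here, read from left to right, is a [2+2] cycloaddition of two ketenes to a 4-alkylidene beta-lactone (the diketene type).

Start with the bonds. Two bonds form, C6-C3 and C5-O8, and each of them links one ketene to the other. Two further bonds are double in the reactants and single in the product: C6-C5 drops to a single bond, and C3-O8 drops to a single bond.

Now look at the molecules that carry these atoms. `CCC=[C:3]=[O:8]` is ethylketene. Its central carbon is C3, double-bonded to O8 on one side and, on the other, to an outer carbon that bears an ethyl group and a hydrogen. That outer carbon has no label, and its double bond to C3 is still there in the product. `CC(C)(C)[CH:6]=[C:5]=O` is tert-butylketene. Its central carbon is C5, and its outer carbon is C6, which bears a tert-butyl group and a hydrogen. The oxygen on C5 has no label, and it remains double-bonded to C5 throughout. In ethylketene the reacting double bond is C3-O8, and in tert-butylketene it is C6-C5.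

What is new in `CC/C=[C:3]1\[O:8][C:5](=O)[C@H:6]1C(C)(C)C` is a four-membered ring of C3, O8, C5 and C6. C3 now bears O8, C6 and the exocyclic double bond to the ethyl-bearing carbon. C5 is a ring carbonyl carbon bonded to O8 and C6. O8 is the ring oxygen, and C6 is a stereocentre, drawn with one configuration, that keeps its tert-butyl group and hydrogen.

Gas phase, electronic energies, barriers from the separated molecules; the geometries come from B3LYP-D3(BJ)/def2-SVP.

At M06-2X/def2-TZVP this step's barrier is 20.5 kcal/mol, at ωB97M-V/def2-TZVP 19.2 kcal/mol: a move by -1.3 kcal/mol.

Over 266 steps of the class, computed alike, that change has a median of -0.9 kcal/mol; its middle eight tenths run from -1.8 kcal/mol to -0.3 kcal/mol: this step lies inside that span.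

What to allow for on a next step of this class computed alike: 0.9 kcal/mol around the barrier at M06-2X/def2-TZVP with the class's median added, as in eight of ten or more of these steps.

Tried on this step: 19.6 kcal/mol expected, 19.2 kcal/mol found at ωB97M-V/def2-TZVP: off by 0.4 kcal/mol, inside the allowance.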